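`COC(=O)C[N+:4]([B-:2](F)(F)[CH2:5][CH:1]=[CH2:7])=[CH2:8]>>COC(=O)C[N:4]([B:2](F)F)[CH2:8][CH2:7][CH:1]=[CH2:5]`

`F[B-:2](F)([CH2:5][CH:1]=[CH2:7])[N+:4](Cc1ccccc1)=[CH2:8]>>F[B:2](F)[N:4](Cc1ccccc1)[CH2:8][CH2:7][CH:1]=[CH2:5]`

The pair shown is made of two reactions of a single class: each time, from left to right as drawn, a transfer of the allyl group from boron to the imine carbon within the adduct of an allylborane with an imine, over a ring of six, giving an aminoborane.

Constant across both reactions: a boron, B2, carrying two fluorines and an allyl chain of C5, C1 and C7, held through C5, is bonded to a nitrogen, N4, and N4 has a double bond to the methylene carbon C8. The first reaction drawn is the (methoxycarbonyl)methyl member, the second the benzyl member. Left-hand side, for each of them: one molecule, with a negative formal charge on B2, a positive formal charge on N4, and the carbon-carbon double bond of the chain between C7 and C1. Right-hand side: one molecule with no formal charges, an aminoborane, in which N4 carries B2 with its two fluorines and a chain of four carbons running C8, C7, C1, C5, the double bond now between C1 and C5.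

Changes, noted once for both: C7-C8 is the new bond, and C5-B2 is lost. C1-C5 rises to a double bond, C7-C1 drops to a single bond, and N4-C8 drops to a single bond. So on the right B2 holds no carbon, and C8 holds C7.

The one changed group is the substituent on N4: (methoxycarbonyl)methyl in the (methoxycarbonyl)methyl member, benzyl in the benzyl member. It sits on N4 on both sides, directly on an atom whose bonds change. In each, a methylene carbon ties it to N4; beyond that carbon stands the ester group in the (methoxycarbonyl)methyl member and the phenyl ring in the benzyl member.

Either member's reaction energy is a difference between the reactant and the product, each at its lowest located minimum: right-hand side less left-hand side; in the solvent model no structure is relaxed again: reactants and products stand as optimised in the gas phase; neither the kind of energy nor the level changes: each number is an electronic reaction energy at B3LYP-D3(BJ)/def2-SVP; lower means further towards the negative; at 1.0 kcal/mol or less apart, two reaction energies are too close to call.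

In the gas phase the (methoxycarbonyl)methyl member shows a reaction energy of -25.7 kcal/mol, the benzyl member one of -24.5 kcal/mol; the (methoxycarbonyl)methyl member's reaction energy is the lower of the two, by 1.2 kcal/mol.

Taken in a conductor-like polarizable continuum model of toluene, the reaction energy is -23.2 kcal/mol in the (methoxycarbonyl)methyl member's case and -21.2 kcal/mol in the benzyl member's, so that the (methoxycarbonyl)methyl member lies 2.0 kcal/mol lower.

The benzyl member's reaction energy less the (methoxycarbonyl)methyl member's equals the energy of an exchange on paper, in which the benzyl member's reaction runs forwards and the (methoxycarbonyl)methyl member's backwards.

The (methoxycarbonyl)methyl member's reaction energy shifts by +2.5 kcal/mol between the gas phase and the conductor-like model of toluene; the benzyl member's shifts by +3.3 kcal/mol; the difference reads +1.2 kcal/mol in the gas phase and +2.0 kcal/mol in the conductor-like model of toluene and so changes by 0.8 kcal/mol.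

For 182 counted pairs from 134 reactions of the class, the median sizes are 3.0 kcal/mol for the shift of a reaction energy and 0.3 kcal/mol for the change of a difference; in eight pairs out of ten the change stays at 0.6 kcal/mol or less; ranking is possible in the gas phase for 102 pairs: in the conductor-like model of toluene the ranking comes out the same in 95, opposite in none, too close to call in 7; the pairs counted for the class include this pair.

On a further pair from this class, the difference in the conductor-like model of toluene can be put equal to the one in the gas phase, a rule that is off by 0.6 kcal/mol or less eight times out of ten; the lower member stays the lower in 95 of 102 pairs that can be ranked; for a single reaction energy the median shift is 3.0 kcal/mol: at least twice a difference's 0.3 kcal/mol; the counts compare one setting with the other and give no verdict on the continuum model.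

In this pair the difference changes by 0.8 kcal/mol, outside the rule's 0.6 kcal/mol; the ranking is the same both times: the (methoxycarbonyl)methyl member lies lower in the gas phase and in the conductor-like model of toluene.

How often such an estimate holds was counted on some computed cases of the class; for further cases it may hold less often.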